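`C[Si](C)(C)c1ccc[n:3]c1.[CH2:8]1[O:1][O:6]1`

The nitrogen N3 of the pyridine carries no substituent: its two neighbours are ring carbons bearing hydrogen, and the trimethylsilyl group sits one carbon further along. The partner is a three-membered ring of a methylene and two oxygens. In that partner O1 is bonded to O6 and to C8. The step as drawn is `C[Si](C)(C)c1ccc[n:3]c1.[CH2:8]1[O:1][O:6]1>>C[Si](C)(C)c1ccc[n+:3]([O-:1])c1.[CH2:8]=[O:6]`. As drawn, from left to right, this step is an oxidation of a pyridine at nitrogen to its N-oxide by a dioxirane. N3-O1 forms, O1-O6 and O1-C8 break, and O6-C8 rises to a double bond.

The forecaster reasoned that the lone pair on N3 would attack O1 along the axis of the weak oxygen-oxygen bond. It argued that the unsubstituted ring would offer an open approach and give way easily. The forecaster judged the trimethylsilyl group too remote to change the electronics much. For the overall energy, the forecaster reasoned that the strong carbon-oxygen double bond of formaldehyde would supply the driving force. It expected the dative new nitrogen-oxygen bond to give part of that gain back.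

Unless something else is named, barriers are counted from the separated molecules and given in electronic energy, in the gas phase, at ωB97M-V/def2-TZVP//B3LYP-D3(BJ)/def2-SVP. The calculation gives a barrier of 19.3 kcal/mol at ωB97M-V/def2-TZVP//B3LYP-D3(BJ)/def2-SVP in the gas phase, in electronic energy, above the separated molecules. The blind forecast of 9.0 kcal/mol for the barrier in electronic energy above the separated molecules at ωB97M-V/def2-TZVP//B3LYP-D3(BJ)/def2-SVP in the gas phase proved 10.3 kcal/mol too low.

Zero-point energy comes next, with a barrier of 19.3 kcal/mol at ωB97M-V/def2-TZVP//B3LYP-D3(BJ)/def2-SVP in the gas phase, in electronic energy with zero-point energy, above the separated molecules. Enthalpy brings a barrier of 19.3 kcal/mol at ωB97M-V/def2-TZVP//B3LYP-D3(BJ)/def2-SVP in the gas phase, in enthalpy, above the separated molecules. Free energy is the next kind, and it brings a barrier of 29.6 kcal/mol at ωB97M-V/def2-TZVP//B3LYP-D3(BJ)/def2-SVP in the gas phase, in free energy (harmonic, 1 atm), above the separated molecules. The treatment of low modes after Grimme places the entropy of each vibration between that of a harmonic oscillator and that of a free rotor, closer to the rotor the softer the vibration, while zero-point energy and enthalpy stay harmonic. That treatment gives a barrier of 30.8 kcal/mol at ωB97M-V/def2-TZVP//B3LYP-D3(BJ)/def2-SVP in the gas phase, in free energy (low modes after Grimme, 1 atm), above the separated molecules. The other standard state yields a barrier of 27.7 kcal/mol at ωB97M-V/def2-TZVP//B3LYP-D3(BJ)/def2-SVP in the gas phase, in free energy (harmonic, 1 M), above the separated molecules. Combining it with the low-mode treatment yields a barrier of 28.9 kcal/mol at ωB97M-V/def2-TZVP//B3LYP-D3(BJ)/def2-SVP in the gas phase, in free energy (low modes after Grimme, 1 M), above the separated molecules.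

The question now turns to the method applied to the same geometries. Level after level on the same structures (the saddle point and the minima on both sides, from B3LYP-D3(BJ)/def2-SVP), the barrier in electronic energy above the separated molecules in the gas phase reads 8.6 kcal/mol at B3LYP-D3(BJ)/def2-SVP, 11.9 kcal/mol at B3LYP/6-31G(d), 8.8 kcal/mol at B3LYP-D3(BJ)/def2-TZVP, 12.3 kcal/mol at PBE0-D3(BJ)/def2-SVP and 19.3 kcal/mol at ωB97M-V/def2-TZVP. Against the geometry's own level, in electronic energy in the gas phase, the change from B3LYP-D3(BJ)/def2-SVP to B3LYP/6-31G(d)//B3LYP-D3(BJ)/def2-SVP raises the barrier, counted from the separated molecules, by 3.3 kcal/mol. By the same comparison, in electronic energy in the gas phase, the change from B3LYP-D3(BJ)/def2-SVP to B3LYP-D3(BJ)/def2-TZVP//B3LYP-D3(BJ)/def2-SVP moves the barrier, counted from the separated molecules, by 0.2 kcal/mol: the two values count as about the same. The third comparison completes the series: in electronic energy in the gas phase, the change from B3LYP-D3(BJ)/def2-SVP to PBE0-D3(BJ)/def2-SVP//B3LYP-D3(BJ)/def2-SVP raises the barrier, counted from the separated molecules, by 3.7 kcal/mol.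

Continuum solvent models come last. For the first acetonitrile model, at B3LYP-D3(BJ)/def2-SVP, in electronic energy, a conductor-like polarizable continuum model of acetonitrile in place of the gas phase lowers the barrier, counted from the separated molecules, by 9.1 kcal/mol. With the second, at B3LYP-D3(BJ)/def2-SVP, in electronic energy, the SMD (solvation model based on density) continuum model of acetonitrile in place of the gas phase lowers the barrier, counted from the separated molecules, by 6.7 kcal/mol. Toluene has a pair of its own, and with the first of them, at B3LYP-D3(BJ)/def2-SVP, in electronic energy, a conductor-like polarizable continuum model of toluene in place of the gas phase lowers the barrier, counted from the separated molecules, by 4.7 kcal/mol. With the second, at B3LYP-D3(BJ)/def2-SVP, in electronic energy, the SMD (solvation model based on density) continuum model of toluene in place of the gas phase lowers the barrier, counted from the separated molecules, by 3.8 kcal/mol.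

The path ends with a -31.6 kcal/mol reaction energy at ωB97M-V/def2-TZVP//B3LYP-D3(BJ)/def2-SVP in the gas phase, in electronic energy, between the minima at the two ends of the path. The geometry's own level has a -38.7 kcal/mol reaction energy at B3LYP-D3(BJ)/def2-SVP in the gas phase, in electronic energy, between the minima at the two ends of the path. The two sides show a -28.3 kcal/mol reaction energy at ωB97M-V/def2-TZVP//B3LYP-D3(BJ)/def2-SVP in the gas phase, in electronic energy, between the separate, relaxed molecules of the two sides. The blind forecast of -32.0 kcal/mol for the reaction energy in electronic energy between the separate, relaxed molecules of the two sides at ωB97M-V/def2-TZVP//B3LYP-D3(BJ)/def2-SVP in the gas phase proved 3.7 kcal/mol too low.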